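`CO[C:4]1=[C:1](C)[CH2:5][S:9](=O)(=O)[CH2:7]1>>CO[C:4]([C:1](C)=[CH2:5])=[CH2:7].O=[S:9]=O`

`COc1ccccc1[C:4]1=[C:1](C)[CH2:5][S:9](=O)(=O)[CH2:7]1>>COc1ccccc1[C:4]([C:1](C)=[CH2:5])=[CH2:7].O=[S:9]=O`

Read from left to right, both reactions drawn here are of one class: each is a cheletropic loss of sulfur dioxide from a 3-sulfolene to a diene.

Common to the methoxy member and the 2-methoxyphenyl member is a five-membered ring of four carbon atoms and one sulfur atom, the sulfur bearing two oxygen atoms. In this ring S9 is bonded to the methylene carbons C5 and C7; C5 is bonded to C1, C7 is bonded to C4, and C1 and C4 are joined by the ring's double bond. A methyl group stands on C1 in both members. The bonds C5-S9 and C7-S9 break, and no bond forms between atoms that were unbonded. Among the four carbon atoms, C5-C1 rises to a double bond, C4-C7 rises to a double bond, and C1-C4 drops to a single bond. The products are sulfur dioxide, which holds S9 and its two oxygen atoms, and an open-chain diene with the carbon sequence C5, C1, C4, C7. The one group that is changed stands on C4. In the methoxy member it is a methoxy group, joined to C4 through its oxygen atom. In the 2-methoxyphenyl member it is a phenyl ring, joined to C4 through a ring carbon, with a methoxy group on the adjacent ring carbon. C4 holds neither of the two breaking bonds; it lies next to C7, an end of one of them, and it is an end of both C4-C7 and C1-C4.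

No lower barrier is named where the two lie within 1.0 kcal/mol; electronic energy and the gas phase hold for every barrier here; each structure is the one optimised at B3LYP-D3(BJ)/def2-SVP, whatever the level of its energy; either member's barrier starts from the reactant at its lowest located minimum.

At B3LYP-D3(BJ)/def2-SVP the barrier is 17.9 kcal/mol for the methoxy member and 20.8 kcal/mol for the 2-methoxyphenyl member; between the two lies a gap of 2.9 kcal/mol, the methoxy member being the lower.

At ωB97M-V/def2-TZVP one finds a barrier of 31.4 kcal/mol for the methoxy member and of 35.9 kcal/mol for the 2-methoxyphenyl member, a gap of 4.5 kcal/mol with the methoxy member as the lower.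

The change from B3LYP-D3(BJ)/def2-SVP to ωB97M-V/def2-TZVP moves the methoxy member's barrier by +13.5 kcal/mol and the 2-methoxyphenyl member's by +15.1 kcal/mol; the gap, the 2-methoxyphenyl member's barrier less the methoxy member's, goes from +2.9 kcal/mol to +4.5 kcal/mol: a move of 1.6 kcal/mol.

For the 397 pairs counted in this class, which 293 reactions make up, the sizes of the moves have these medians: 13.9 kcal/mol for a barrier, 0.6 kcal/mol for a gap; for eight of ten gaps the move is 1.1 kcal/mol or less; the order that is called at B3LYP-D3(BJ)/def2-SVP, in 225 pairs, stands at ωB97M-V/def2-TZVP in 188, is turned round in none and is too close to call in 37; this pair is among those counted.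

When a further pair of the class is taken up, carry the gap over from B3LYP-D3(BJ)/def2-SVP to ωB97M-V/def2-TZVP unchanged and allow 1.1 kcal/mol, which covers eight cases of ten; a barrier by itself moves by 13.9 kcal/mol in the median, at least twice as far as a gap (0.6 kcal/mol); these numbers are on the change of level alone, not on how true either level is.

This pair's gap moves by 1.6 kcal/mol, beyond the 1.1 kcal/mol that eight of ten keep; and the order stands: the lower barrier is the methoxy member's at B3LYP-D3(BJ)/def2-SVP and at ωB97M-V/def2-TZVP.

How often such an estimate holds was counted on some computed cases of the class; for further cases it may hold less often.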